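`C[C:4]#[N+:1][CH-:2][C:5](Oc1ccccc1)=[CH2:3]>>C[C:4]1=[N:1][CH:2]=[C:5](Oc2ccccc2)[CH2:3]1`

`CC(C)(C)[C:5](=[CH2:3])[CH-:2][N+:1]#[C:4]C>>CC(C)(C)[C:5]1=[CH:2][N:1]=[C:4](C)[CH2:3]1`

Each of the two reactions drawn here, read from left to right, is a 1,5-electrocyclisation of a C-vinyl nitrile ylide.

Between the two structures one thing is changed: the phenoxy member has a phenoxy group bound through its oxygen to C5, and the tert-butyl member has a tert-butyl group on that same carbon. Each molecule is an open chain that reads C4, N1, C2, C5, C3 from one end to the other. C4 carries a methyl group, N1 a formal positive charge and C2 a formal negative charge, and the chain ends in a methylene carbon, C3, doubly bonded to C5. In both members the two ends of the chain meet: the new bond C4-C3 forms, and no bond breaks. In the same step the triple bond C4-N1 becomes a double bond, C5-C3 drops to a single bond, and C2-C5 rises to a double bond. The changed group sits on C5, which neither gains nor loses a bonded neighbour; C5 stands next to C3, one end of the new bond. Each product is a neutral five-membered ring of C4, N1, C2, C5 and C3, with C3 as the ring methylene and the carbon-nitrogen double bond at C4.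

The barriers are given at B3LYP-D3(BJ)/def2-SVP, in the gas phase, all of them; which barrier is the lower is said only for gaps over 1.0 kcal/mol; each structure is optimised at B3LYP-D3(BJ)/def2-SVP, and the harmonic frequencies are computed on it at the same level; the zero of both barriers is the reactant at its lowest located minimum; a free energy here means 298.15 K and an ideal gas at 1 atm for every molecule.

In electronic energy the calculation gives 13.6 kcal/mol for the phenoxy member and 12.6 kcal/mol for the tert-butyl member; the gap, 1.0 kcal/mol, is too close to call.

In free energy the barrier is 15.0 kcal/mol for the phenoxy member and 13.3 kcal/mol for the tert-butyl member; the tert-butyl member's is the lower by 1.7 kcal/mol.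

From electronic energy to free energy the phenoxy member's barrier moves by +1.4 kcal/mol and the tert-butyl member's by +0.7 kcal/mol: the gap (the tert-butyl member's barrier less the phenoxy member's) goes from -1.0 kcal/mol to -1.7 kcal/mol and so moves by 0.7 kcal/mol.

Over 117 counted pairs, made of 104 reactions of this class, by size, the median move is 0.8 kcal/mol for a barrier and 0.4 kcal/mol for a gap, and eight gaps of ten move by 1.2 kcal/mol or less; the order that is called in electronic energy, in 58 pairs, stands in free energy in 43, is turned round in 1 and is too close to call in 14; this pair is among those counted.

When a further pair of the class is taken up, the gap in free energy is estimated as the gap in electronic energy, plus or minus 1.2 kcal/mol in eight cases of ten; a barrier by itself moves by 0.8 kcal/mol in the median, at least twice as far as a gap (0.4 kcal/mol); these numbers are on the change of the kind of energy alone, not on how true the harmonic treatment is.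

This pair's gap moves by 0.7 kcal/mol, within the allowance of 1.2 kcal/mol; in electronic energy the two are too close to call; in free energy the tert-butyl member has the lower barrier.

How often such an estimate holds was counted on some computed cases of the class; for further cases it may hold less often.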